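Notes to self on this one step. The reaction as drawn: `C/[N:6]=[N+:2](\C)[N-:1]C.CC[C:8]#[CH:7]>>CC[C:8]1=[CH:7][N:6](C)[N:2](C)[N:1]1C`. Groups come first. N1, N2 and N6 each carry a methyl group, and N1 bears the formal negative charge while N2 bears the positive one. On the other side, C7 bears one hydrogen and C8 bears an ethyl group.

As drawn, from left to right, this step is a 1,3-dipolar cycloaddition of an azimine to an alkyne.

Partner A is `C/[N:6]=[N+:2](\C)[N-:1]C`, which bears N1, N2 and N6, and partner B is `[CH:7]#[C:8]CC`, which bears C7 and C8.

What has to change? Two bonds form, N6-C7 and N1-C8, and they close a ring of five atoms. N6-N2 drops to a single bond. C7-C8 is triple on the left of the drawing and double on the right.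

Now what the drawing alone might suggest. The forecaster reasoned that the two ends of partner A would be nearly alike, since N1 and N6 both bear a methyl group. It reasoned that the difference should come chiefly from partner B. It expected the ethyl group to push electron density toward C8. It then took C7 for the open, more electrophilic end and the better target for a nitrogen end, though that polarity is probably mistaken, since an alkyl group usually makes an alkyne's terminal carbon the more electron-rich one. The forecaster expected N1 to meet extra repulsion at C8. It expected N6-C7 to be the shorter forming bond and to be further along than N1-C8. On the energy side, the forecaster argued that partner A should be a reactive dipole with a high-lying occupied orbital. It expected partner B to pay for bending its triple bond and to offer a weak interaction.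

Then to the saddle point, which has a single imaginary frequency of 349i cm-1. The optimised structure has lengths of 2.09 Å for N6-C7 and 2.24 Å for N1-C8 at the transition state.

The forecast of 2.17 Å for N6-C7 was 0.08 Å too long, which counts as a hit.

The forecast of 2.32 Å for N1-C8 was 0.08 Å too long, which counts as a hit.

Bond orders are Wiberg bond orders in the IAO basis, at B3LYP-D3(BJ)/def2-SVP. The saddle point carries N6-C7 with a bond order of 0.35 at the transition state and N1-C8 with a bond order of 0.29. The other three bonds on the list stand as N6-N2 with a bond order of 1.30, C7-C8 with a bond order of 2.48 and N2-N1 with a bond order of 1.31.

How far has each forming bond come? N6-C7 has made 33% of its change in bond order, and N1-C8 has made 28% of its change in bond order.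

The blind forecast that N6-C7 would be further along than N1-C8 at the transition state has the numbers leaning in its favour: they put N6-C7 ahead, though not by enough on every measure for a firm call.

Where does this point lie on the path? The transition state is early, and on average the two forming bonds stand at 31% of their change in bond order at the transition state. Along the path the bonds change in one stage, with a synchronicity of 0.91 at the transition state.

Now the climb. Unless something else is named, an energy here is an enthalpy at PBE0-D3(BJ)/def2-TZVP on geometries from B3LYP-D3(BJ)/def2-SVP in the gas phase, and a barrier is counted from the complex of the two partners. The calculation arrives at a 16.8 kcal/mol barrier in enthalpy above the complex of the two partners at PBE0-D3(BJ)/def2-TZVP//B3LYP-D3(BJ)/def2-SVP in the gas phase.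

The blind forecast of 13.0 kcal/mol for the barrier in enthalpy above the complex of the two partners at PBE0-D3(BJ)/def2-TZVP//B3LYP-D3(BJ)/def2-SVP in the gas phase was 3.8 kcal/mol too low.

What does bending each partner into shape cost? The electronic distortion energy of partner B at B3LYP-D3(BJ)/def2-SVP in the gas phase, 10.1 kcal/mol, is smaller than that of partner A, 22.9 kcal/mol. The 22.9 kcal/mol of electronic energy to distort partner A, the 10.1 kcal/mol of electronic energy to distort partner B and the electronic interaction energy of -10.1 kcal/mol between them add up to the barrier of 22.9 kcal/mol in electronic energy above the separated molecules at B3LYP-D3(BJ)/def2-SVP in the gas phase.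

Where does the step end? The path closes with a -46.6 kcal/mol reaction energy in enthalpy between the minima at the two ends of the path at PBE0-D3(BJ)/def2-TZVP//B3LYP-D3(BJ)/def2-SVP in the gas phase.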